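Which bonds change in the step `C[C@H]1C[C@@H:1]2[CH:8]=[N:4][C@@:5]1(C)[N:7]=[N:3]2>>C[C@H]1C[CH:1]=[CH:8][N:4]=[C:5]1C.[N:3]#[N:7]`, and what barrier does it have? In `C[C@H]1C[C@@H:1]2[CH:8]=[N:4][C@@:5]1(C)[N:7]=[N:3]2`, C1 carries one hydrogen and has a methylene carbon next to it, while C5 carries a methyl group and has next to it a ring carbon bearing another methyl group. The step drawn here, read from left to right, is a retro-Diels-Alder loss of dinitrogen from the bicyclic adduct of an azine and an alkene. C1 and C5 are the bridgeheads of the bicyclic frame, and three bridges of two atoms each join them: C8 with N4, joined by a double bond; N3 with N7, also joined by a double bond; and the saturated pair of the methylene carbon and the methyl-bearing carbon. Each ring of this drawn frame has six atoms. Two bonds break, C5-N7 and N3-C1. N3 and N7 leave as `[N:3]#[N:7]`, in which N7-N3 rises to a triple bond. What remains is `C[C:5]1=[N:4][CH:8]=[CH:1]C[C@@H]1C`, a single six-membered ring with N4 as its one nitrogen atom. In this ring C5-N4 rises to a double bond, C8-N4 drops to a single bond, and C1-C8 rises to a double bond; C1 and C8 each bear one hydrogen. On geometries from B3LYP-D3(BJ)/def2-SVP throughout: electronic energies in the gas phase, with barriers from the reactant at its lowest located minimum. At B3LYP/def2-SVP this step's barrier is 6.8 kcal/mol, at B3LYP-D3(BJ)/def2-SVP 7.1 kcal/mol: a move by +0.3 kcal/mol. Among the 376 steps of its class computed alike the median move is +0.3 kcal/mol; between +0.1 kcal/mol and +0.6 kcal/mol lie eight of ten: this step lies inside that span. In the median the class hardly moves, by +0.3 kcal/mol: what matters is the allowance; what carries over to a next step computed alike is the barrier at B3LYP/def2-SVP plus the class's median, with an allowance of 0.3 kcal/mol, as an estimate of the barrier at B3LYP-D3(BJ)/def2-SVP: in the class itself that held for eight of ten or more of the steps. With nothing added this step's barriers at B3LYP/def2-SVP and at B3LYP-D3(BJ)/def2-SVP lie 0.3 kcal/mol apart; once the median is added the distance is 0.0 kcal/mol (the sum: 7.1 kcal/mol): within the allowance. This step belongs to the 376 steps counted.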